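What could a forecaster see here, and what not? It had the structures and the list of bonds that change. It had no number from the calculation. The step as drawn is `CC(C)O[C:1](=[O:6])[CH:7]=[C:2]=[O:4].C[C:3](CC(F)(F)F)=[O:8]>>CC(C)O[C:1]1=[CH:7][C:2](=[O:4])[O:8][C@@:3](C)(CC(F)(F)F)[O:6]1`. The step drawn here, read from left to right, is a [4+2] cycloaddition of an alpha-oxoketene with a carbonyl compound to a 1,3-dioxin-4-one. Partner A is `CC(C)O[C:1](=[O:6])[CH:7]=[C:2]=[O:4]`, which bears C1, C2, O4, O6 and C7, and partner B is `C[C:3](=[O:8])CC(F)(F)F`, which bears C3 and O8.

The drawing settles a few things. C1 carries the isopropoxy group and the oxygen O6, and C7 joins C1 to the ketene carbon C2, which bears O4. C3 carries a methyl group and a methylene that leads on to the trifluoromethyl group, and O8 is its carbonyl oxygen. Two bonds form, O6-C3 and C2-O8, and they close the ring. C1-C7 rises to a double bond, while O6-C1, C7-C2 and C3-O8 each drop to a single bond. The drawn product holds a six-membered ring.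

The forecaster reasoned that C2 should be strongly electrophilic between O4 and the conjugated ester. It reasoned that the lone pair of O8 would attack C2. The forecaster judged O6 to be a weak nucleophile. It thought that C3 would become electrophilic only as O8 donated into the ketene. From that one would expect a short C2-O8 distance and a long O6-C3 distance at the transition state. The isopropoxy group should reduce the electrophilicity of the ketene. The trifluoromethyl group should weaken O8 as a nucleophile. The forecaster expected that to push the barrier upward from the values for simple ketones. It judged the ketene reactive enough to keep the barrier in check. The forecaster concluded that these effects would balance in a single figure for the barrier. It pictured one bond largely formed and the other far from formed. It expected the transition state to sit central between reactant and product.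

Before any height can be weighed, the terms must be clear: energies are given in electronic energy at ωB97M-V/def2-TZVP//B3LYP-D3(BJ)/def2-SVP in the gas phase, unless something else is named, and a barrier is counted from the complex of the two partners. Where does the path end? The step closes with a reaction energy of -8.0 kcal/mol in electronic energy between the minima at the two ends of the path at ωB97M-V/def2-TZVP//B3LYP-D3(BJ)/def2-SVP in the gas phase. What does reaching the saddle point cost each partner? Partner A takes 19.0 kcal/mol of electronic energy to distort partner A into its transition-state shape at B3LYP-D3(BJ)/def2-SVP in the gas phase. Partner B takes 6.1 kcal/mol of electronic energy to distort partner B into its transition-state shape at B3LYP-D3(BJ)/def2-SVP in the gas phase. What does their contact bring there? The two partners meet with an electronic interaction energy of -25.1 kcal/mol between the two distorted partners at the transition state at B3LYP-D3(BJ)/def2-SVP in the gas phase. How high, then, is the barrier? The calculation gives a barrier of 12.8 kcal/mol in electronic energy above the complex of the two partners at ωB97M-V/def2-TZVP//B3LYP-D3(BJ)/def2-SVP in the gas phase. The blind forecast of 15.0 kcal/mol for the barrier in electronic energy above the complex of the two partners at ωB97M-V/def2-TZVP//B3LYP-D3(BJ)/def2-SVP in the gas phase lies 2.2 kcal/mol over the calculated value.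

Does the path stop anywhere on the way? Along the path the bonds change in one stage. Where do the forming bonds stand at the saddle point? The optimised structure has O6-C3 at 2.10 Å at the transition state. The forecast of 2.35 Å for O6-C3 is 0.25 Å longer than the calculated value. The ring's other new bond shows C2-O8 at 1.84 Å. The forecast of 1.75 Å for C2-O8 is 0.09 Å shorter than the calculated value and counts as a hit. For scale, the path ends with O6-C3 at 1.46 Å at the product end of the path and C2-O8 at 1.40 Å.

Lengths alone leave open how far each bond has come, so a second measure is needed. Bond orders are Wiberg bond orders in the IAO basis and charges are IAO charges, at B3LYP-D3(BJ)/def2-SVP. The saddle point carries a bond order of 0.21 for O6-C3 at the transition state and a bond order of 0.38 for C2-O8. In the old framework it has a bond order of 1.57 for C3-O8, a bond order of 1.50 for O6-C1 and a bond order of 1.41 for C7-C2. Beside these stand a bond order of 1.20 for C1-C7 and a bond order of 1.97 for C2-O4. O6-C3 has made 24% of its change in bond order, and C2-O8 has made 40% of its change in bond order. The two forming bonds have made 32% of their change in bond order on average. Now the place of the transition state along the path. The blind forecast that the transition state would be central does not hold: this is an early transition state.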